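`C[S:8][O:9][C:5]1([C:4]#[C:1]c2c(F)c(F)c(F)c(F)c2F)CCC1`

Two bonds carry this step, C1-S8 and C5-O9, and you can find both in the reaction as drawn for the pentafluorophenyl member: `C[S:8][O:9][C:5]1([C:4]#[C:1]c2c(F)c(F)c(F)c(F)c2F)CCC1>>C[S@@:8](=[O:9])[C:1](c1c(F)c(F)c(F)c(F)c1F)=[C:4]=[C:5]1CCC1`. Trace the chain on the left: S8 sits on O9, O9 on C5, C5 on C4, and C4 is triple-bonded to C1. Now read across the arrow. C1-S8 forms, C5-O9 breaks, C4-C5 and S8-O9 rise to double bonds, and C1-C4 drops from a triple to a double bond. The four-membered carbon ring stays intact throughout.

What is the one change? Compare the second member, the cyano member: `C[S:8][O:9][C:5]1([C:4]#[C:1]C#N)CCC1>>C[S@:8](=[O:9])[C:1](C#N)=[C:4]=[C:5]1CCC1`. The pentafluorophenyl group on C1 gives way to a cyano group, and the rest of the molecule stays as it was. C1 gains a bond in this step. The varied group therefore sits directly on a reacting atom.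

That leaves you with some open questions. What happens to the barrier? Does anything shift in C1-S8, the bond at the carbon that carries the group? Does anything shift in C5-O9, at the other end of the chain? And what about the charge on C1?

Take the barrier to begin with, and settle the energy convention: energies are given in electronic energy at ωB97M-V/def2-TZVP//B3LYP-D3(BJ)/def2-SVP in the gas phase and a barrier is counted from the minimum at the reactant end of the path, unless something else is named. In the calculation, going from the pentafluorophenyl member to the cyano member lowers the barrier in electronic energy above the minimum at the reactant end of the path at ωB97M-V/def2-TZVP//B3LYP-D3(BJ)/def2-SVP in the gas phase by 1.9 kcal/mol, from 24.6 kcal/mol to 22.7 kcal/mol.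

Next, go to the transition states, and note how they are described: bond orders are Wiberg bond orders in the IAO basis and charges are IAO charges, at B3LYP-D3(BJ)/def2-SVP. Begin with the pentafluorophenyl member. How do its two bonds stand against each other? C1-S8 and C5-O9 are about equally far along at the transition state of the pentafluorophenyl member. Now put the cyano member beside it, bond by bond and atom by atom: the two members are about the same in the share of its change in bond order that C1-S8 has made, the share of its change in bond order that C5-O9 has made, the charge on C5, the charge on O9 and the charge on S8, all at the transition state.

So what differs? Look at the carbon that carries the group: the charge on C1 at the transition state of the cyano member, -0.13 e, is more negative than that at the transition state of the pentafluorophenyl member, -0.10 e. And where do the saddle points sit on the path? For this reaction, the transition state is central in both members.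

Where does the step end? Across the computed path, the reaction energy in electronic energy between the minima at the two ends of the path at ωB97M-V/def2-TZVP//B3LYP-D3(BJ)/def2-SVP in the gas phase for the cyano member, 1.2 kcal/mol, is lower than that for the pentafluorophenyl member, 5.0 kcal/mol.

One last look at the barriers, this time from the method that gave the geometries. The pentafluorophenyl member has a barrier of 23.0 kcal/mol in electronic energy above the minimum at the reactant end of the path at B3LYP-D3(BJ)/def2-SVP in the gas phase for the pentafluorophenyl member. The cyano member shows a barrier of 21.7 kcal/mol in electronic energy above the minimum at the reactant end of the path at B3LYP-D3(BJ)/def2-SVP in the gas phase for the cyano member. By experiment this kind of rearrangement runs downhill, even where a calculation makes it uphill: in solution, propargylic sulfenates as a rule turn wholly into the allenyl sulfoxides.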